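`CCC[C:2]#[N+:1][S-:4].CO[C:9](C)=[CH2:6]>>CCC[C:2]1=[N:1][S:4][C@@:9](C)(OC)[CH2:6]1`

`COC(=O)C[C:2]#[N+:1][S-:4].CO[C:9](C)=[CH2:6]>>COC(=O)C[C:2]1=[N:1][S:4][C@@:9](C)(OC)[CH2:6]1`

Taken from left to right as drawn, each of the two reactions is a 1,3-dipolar cycloaddition of a nitrile sulfide to an alkene.

One change separates the two drawings: the group on C2 is a propyl group in the propyl member and a (methoxycarbonyl)methyl group in the (methoxycarbonyl)methyl member. Both drawings have the same bond changes. Left-hand side: two separate molecules. One is the nitrile sulfide, a chain of C2, N1 and S4 with a triple bond C2-N1, a plus charge on N1 and a minus charge on S4. The other is the alkene, with a bare methylene end at C6 and a methyl group and a methoxy group on C9. Right-hand side: one neutral molecule, a five-membered ring of C2, N1, S4, C9 and C6. New bonds: C2-C6 forms and S4-C9 forms. No bond is lost outright, but C6-C9 drops to a single bond, and C2-N1 is drawn double where the left-hand side has it triple. The formal charges are gone. The varied group sits directly on C2 on both sides, on an atom whose bonds change; on the right-hand side C2 is the ring carbon double-bonded to N1. Each group is attached through a methylene carbon. In the (methoxycarbonyl)methyl member that carbon carries the ester group, which stands one atom off C2; in the propyl member it carries an ethyl end.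

The structures of reactants and products were optimised once, at B3LYP-D3(BJ)/def2-SVP, and both levels use them; the four reaction energies are electronic energies, computed for the gas phase; two reaction energies within 1.0 kcal/mol of each other are too close to call; otherwise the more negative one is named as the lower; either member's reaction energy is a difference between the separate, relaxed molecules of the two sides: right-hand side less left-hand side.

At B3LYP-D3(BJ)/def2-SVP, -40.4 kcal/mol is computed as the reaction energy of the propyl member, -45.7 kcal/mol as that of the (methoxycarbonyl)methyl member; the (methoxycarbonyl)methyl member's reaction energy is the lower of the two, by 5.3 kcal/mol.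

At ωB97M-V/def2-TZVP the reaction energy of the propyl member is -46.1 kcal/mol and that of the (methoxycarbonyl)methyl member -51.9 kcal/mol; the (methoxycarbonyl)methyl member's reaction energy is the lower of the two, by 5.8 kcal/mol.

The difference, the (methoxycarbonyl)methyl member's reaction energy less the propyl member's, is what a formal exchange would cost or give: the (methoxycarbonyl)methyl member's reaction forwards together with the propyl member's backwards.

As the level changes, the propyl member's reaction energy shifts by -5.7 kcal/mol, the (methoxycarbonyl)methyl member's by -6.2 kcal/mol; the difference between the two changes by 0.5 kcal/mol, from -5.3 kcal/mol to -5.8 kcal/mol.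

In this class, where 1,143 pairs of 638 reactions are counted, signs aside, the median is 7.4 kcal/mol for a reaction energy's shift and 0.5 kcal/mol for a difference's change, and 1.1 kcal/mol bounds the change in eight pairs out of ten; for the 887 pairs that can be ranked at B3LYP-D3(BJ)/def2-SVP, the ranking at ωB97M-V/def2-TZVP is the same in 804, reversed in none and too close to call in 83; this pair is one of the pairs counted for the class.

Looking ahead to the next pair of this class, the difference at B3LYP-D3(BJ)/def2-SVP serves as the estimate at ωB97M-V/def2-TZVP, to within 1.1 kcal/mol eight times out of ten; of the 887 ranked pairs the ranking survives in 804; a difference changes by 0.5 kcal/mol in the median, a reaction energy on its own shifts by 7.4 kcal/mol: at least twice as much; whether either level is right in itself, these counts do not say.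

Held against that rule, this pair's difference changes by 0.5 kcal/mol, within the rule's 1.1 kcal/mol; at B3LYP-D3(BJ)/def2-SVP as at ωB97M-V/def2-TZVP, the lower reaction energy belongs to the (methoxycarbonyl)methyl member.

How often such an estimate holds was counted on some computed cases of the class; for further cases it may hold less often.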